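On seeing `c1c(/C=N/n2c(c3cnn(Cc4ccccc4)c3[n:3]c2)=O)occ1.N(C(=O)[CH2:8][Cl:1])C>>c1(=O)n(c[n+:3](c2c1cnn2Cc1ccccc1)[CH2:8]C(=O)NC)/N=C/c1occc1.[Cl-:1]`, the forecaster reasoned that N3 should attack C8 from the backside and expel chloride. The change drawn is a displacement of halide from an alkyl halide by a pyridine-type nitrogen. The forecaster reasoned that two neutral partners giving a cation and a chloride anion would separate charge. It expected nothing around them to ease that separation, and this should raise the barrier.

The forecaster judged N3 a poor nucleophile in an electron-deficient ring. The lactam carbonyl and the imine-bearing ring nitrogen were expected to pull on it, and the adjacent pyrazole nitrogen was expected to give some donation. The forecaster expected the benzyl group on that neighbouring nitrogen to press on N3 and raise the barrier somewhat.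

The adjacent amide carbonyl should activate C8 for displacement. The forecaster reasoned that the amide hydrogen could lean toward the departing chloride and stabilise it. These two effects should lower the barrier and slightly reduce the stretch needed in the carbon-chlorine bond. The forecaster pictured the two partners well bound to each other before reaction. Giving up some of that binding at the transition state should push the barrier up again.

The forecaster expected the carbon-chlorine bond to be stretched clearly past its normal length at the transition state, and the new bond should remain clearly longer than in the product. The forecaster concluded with one figure for the barrier and one length for each of the two bonds.

Behind both energies and geometries stands a neural network potential named OrbMol v2. Barriers count from the complex of both partners, in gas-phase electronic energy, save where noted.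

On the reactant side the calculation shows C8-Cl1 measuring 1.79 Å at the reactant end. The saddle point has C8-Cl1 at 2.39 Å at the saddle. The forecast of 2.38 Å for C8-Cl1 ended up 0.01 Å too short. The product side offers N3-C8 measuring 1.47 Å in the path's last minimum. For the same bond the saddle point has N3-C8 of length 1.92 Å in the transition state. The guess of 1.97 Å for N3-C8 ended up 0.05 Å too long.

Bond orders give a second description of this one structure. Charges and Wiberg bond orders come from GFN2-xTB. The optimised saddle point carries an N3-C8 bond order of 0.42 in the transition state, beside a C8-Cl1 bond order of 0.44. The substrate has given up charge at the transition state, and the chloroacetamide has taken up charge at the transition state.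

There remains the height of the step, where the calculation yields a barrier that comes to 43.5 kcal/mol. The blind guess of 30.0 kcal/mol for the barrier proved 13.5 kcal/mol too low. The path began from one initial conformer. The potential stands in for ωB97M-V in def2-TZVPD.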